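`CS[C:6]([O:4][C@@H:9](CC(F)F)[CH2:5]C)=[S:1]`

A: C9 carries O4, C5 and a difluoroethyl chain. C5 carries a methyl group and H5. C6 carries O4, S1 and a methylthio group, and S1 is drawn doubly bonded to C6.

B: And the step as drawn?

A: Drawn in full, the step is `CS[C:6]([O:4][C@@H:9](CC(F)F)[CH2:5]C)=[S:1]>>C/[CH:5]=[CH:9]/CC(F)F.CS[C:6](=[O:4])[SH:1]`. As drawn, from left to right, this step is a Chugaev elimination.

B: Which bonds are involved?

A: H5-S1 forms, while H5-C5 and C9-O4 break. C5-C9 rises to a double bond, O4-C6 rises to a double bond and C6-S1 drops to a single bond. The reacting atoms form a ring of six atoms at the transition state: S1, C6, O4, C9, C5 and H5.

B: What would one expect from the structures alone?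

A: The forecaster reasoned that the hydrogen transfer should run ahead. It expected H5-C5 to change before C9-O4. H5 should move largely toward S1 with C9-O4 only partly stretched. The forecaster reasoned that C9-O4 would then complete its cleavage on the way down.

B: And the position of the transition state?

A: The forecaster judged that it would be central because the two motions should balance.

B: One stage or more?

A: The forecaster reasoned that both motions would be engaged at the saddle, so the path should be a single stage.

B: A figure for the barrier?

A: The forecaster reasoned that strong heating would be needed, and it guessed a value.

B: Then follow the path. On what terms do we read it?

A: For the energies, unless the sentence names something else, read every energy as electronic energy at B3LYP-D3(BJ)/def2-SVP in the gas phase and every barrier as measured from the minimum at the reactant end of the path. For the bonds, charges are IAO charges and bond orders are Wiberg bond orders in the IAO basis.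

B: How do H5-S1, H5-C5 and C9-O4 stand on the climb?

A: At 49% of the stretch of the path in which the bonds change, the electronic energy at B3LYP-D3(BJ)/def2-SVP in the gas phase is 33.5 kcal/mol above the minimum at the reactant end of the path, with H5-S1 at 1.94 Å (bond order 0.19), H5-C5 at 1.16 Å (0.70), C9-O4 at 2.03 Å (0.41).

B: Do the bonds change together or one after the other?

A: The blind forecast that H5-C5 would change before C9-O4 along the path does not hold: along the path C9-O4 changes before H5-C5. Along the path H5-S1 lags behind C9-O4. Along the path H5-C5 and H5-S1 change together. On the form of the path, the blind forecast that the path would run in one stage holds: along the path the bonds change in one stage.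

B: Where does the transition state lie?

A: 62% of the stretch of the path in which the bonds change lies before the transition state. The blind forecast that the transition state would be central holds: the three forming and breaking bonds have made 47% of their change in bond order at the transition state, on average: by that measure (under 40% early, over 60% late) it is central; where it lies on the way, in per cent of the stretch, is another measure.

B: How high does it stand?

A: In the calculation the climb comes out as a 39.5 kcal/mol barrier above the minimum at the reactant end of the path, in electronic energy at ωB97M-V/def2-TZVP//B3LYP-D3(BJ)/def2-SVP in the gas phase. Beside it stands a 34.5 kcal/mol barrier above the minimum at the reactant end of the path, in electronic energy at B3LYP-D3(BJ)/def2-SVP in the gas phase. The blind forecast of 33.0 kcal/mol for the barrier in electronic energy above the minimum at the reactant end of the path at B3LYP-D3(BJ)/def2-SVP in the gas phase came out 1.5 kcal/mol too low, which counts as a hit.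

B: What do H5-S1 and H5-C5 look like past the saddle point?

A: At 74% of the stretch of the path in which the bonds change, the electronic energy at B3LYP-D3(BJ)/def2-SVP in the gas phase is 31.4 kcal/mol above the minimum at the reactant end of the path, with H5-S1 at 1.54 Å (bond order 0.63), H5-C5 at 1.51 Å (0.28), C9-O4 at 2.21 Å (0.12). The point at 74% of that stretch is not the path's end: its energy stands 22.4 kcal/mol above the minimum at the product end of the path. The calculation gives a 9.0 kcal/mol reaction energy between the minima at the two ends of the path, in electronic energy at B3LYP-D3(BJ)/def2-SVP in the gas phase.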